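`C/[C:9](=[N:7]\O)[CH2:3][C:4](N)=O`

Notes to self on the oxime amide `C/[C:9](C[C:4](=O)[NH2:2])=[N:7]\O`. Read the drawing before anything else. C9 is the oxime carbon: it bears a methyl group, a methylene group and the double bond to N7, and N7 bears the hydroxyl group. The methylene carbon, called C3 in the labelling of channel 1, links C9 to the carbonyl carbon C4. C4 bears its oxygen and the amino nitrogen N2. N7 and C4 sit three bonds apart, and both channels join them.

The fork. Channel 2 is `C/[C:9](C[C:4](=O)[NH2:2])=[N:7]\O>>C[C@@:9]1([NH2:2])C[C:4](=O)[N:7]1O`. Here C9-N2 forms, C4-N7 forms and C4-N2 breaks, while C9-N7 drops to a single bond. The amino group moves from the carbonyl carbon to C9, and the product is a four-membered ring made of C9, the methylene carbon, C4 and N7. Channel 1 is `C/[C:9](=[N:7]\O)[CH2:3][C:4](N)=O>>C[C:9]([N:7](O)[C:4](N)=O)=[CH2:3]`. Here C4-N7 forms and C3-C4 breaks, C3-C9 rises to a double bond and C9-N7 drops to a single bond. The whole carbamoyl group shifts from carbon to nitrogen, and the product is an open chain. In each channel the reacting atoms form a ring of four atoms at the transition state.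

What would one expect from the structures alone? The forecaster reasoned that channel 1 changes only two sigma bonds and merely relocates the pi bond of the oxime. It thought that the open-chain product would keep an ordinary amide unit, so that the step should not cost much energy. For channel 2 the forecaster argued that three sigma bonds would have to change at once in a cramped arrangement. It reasoned that the small ring and the broken-up amide should make the product costly, and that this cost would be felt at the transition state too. The forecaster expected that channel 1 would have the clearly lower barrier.

Bookkeeping before the bond numbers: by bond order is meant the Wiberg bond order in the IAO basis, at B3LYP-D3(BJ)/def2-SVP on the data set's geometries.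

Channel 2 at its saddle point, bond by bond: C9-N2 has made 78% of its change in bond order at the transition state of channel 2, C4-N7 has made 30% of its change in bond order, and C4-N2 has made 46% of its change in bond order. Setting these shares side by side, at the transition state of channel 2, C9-N2 is further along than C4-N7, and C9-N2 is further along than C4-N2 at the transition state of channel 2. As an average, on average the three forming and breaking bonds stand at 51% of their change in bond order at the transition state of channel 2.

Channel 1 at its saddle point: C4-N7 has made 60% of its change in bond order at the transition state of channel 1, and C3-C4 has made 53% of its change in bond order. As an average, on average the two forming and breaking bonds stand at 57% of their change in bond order. On where the saddle points lie, the transition state is central in both channels. On how evenly the bonds share the change, the synchronicity at the transition state of channel 1, 0.94, is larger than that at the transition state of channel 2, 0.74.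

Now the energies, with the convention noted once: energies are given in electronic energy at B3LYP-D3/TZVP in the gas phase, unless something else is named, and a barrier is counted from the reactant as the data set optimised it on its own. The energies are the RGD1 data set's own, at B3LYP-D3/TZVP; the set assigned each saddle point to its reaction with a trained classifier and reports no path followed from any of them at a DFT level; bond orders and charges are ours, at B3LYP-D3(BJ)/def2-SVP on the data set's geometries.

On the two product sides the calculation gives this comparison: the reaction energy in electronic energy at B3LYP-D3/TZVP in the gas phase (between the molecules of the two sides, each as the data set optimised it on its own) on channel 2, 25.3 kcal/mol, is higher than that on channel 1, 12.6 kcal/mol.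

On the two barriers: the blind forecast that channel 1 would have the lower barrier holds: the barrier in electronic energy at B3LYP-D3/TZVP in the gas phase (above the reactant as the data set optimised it on its own) on channel 2, 76.4 kcal/mol, is higher than that on channel 1, 63.2 kcal/mol. The calculation finds that the barrier in electronic energy at B3LYP-D3/TZVP in the gas phase (above the reactant as the data set optimised it on its own) of channel 2 lies 13.2 kcal/mol above that of channel 1. On the size of that gap: the blind forecast of 12.0 kcal/mol for the gap by which channel 1 would lie below the other, both barriers taken in electronic energy at B3LYP-D3/TZVP in the gas phase (above the reactant as the data set optimised it on its own), came out 1.2 kcal/mol too small, which counts as a hit. Verdict of the calculation: channel 1 is favoured over channel 2, of the channels that the data set holds from this reactant.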